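A: On seeing `C/[CH:7]=[CH:8]\[CH2:6][O:2]/[CH:4]=[CH:5]/c1cccc(C#N)c1>>C[C@H:7]([CH:8]=[CH2:6])[C@H:5](c1cccc(C#N)c1)[CH:4]=[O:2]`, the forecaster pictured a ring of six atoms: C7, C8, C6, O2, C4 and C5.

B: Name the step, and tell me what changes in the drawing.

A: The step drawn here, read from left to right, is a Claisen-type [3,3]-sigmatropic rearrangement of an allyl vinyl or allyl aryl ether, sulfide or amine. C5-C7 forms and O2-C6 breaks. C4-O2 rises to a double bond, and C6-C8 gains double-bond character. C5-C4 and C8-C7 each drop to a single bond. C5 carries the aryl group with its cyano substituent, and C7 carries the methyl group.

B: What would that mean for the barrier?

A: The forecaster judged a boat path less favourable than a chair because of eclipsing along the two bonds in play. It reasoned, mistakenly, that the methyl and aryl groups would sit closer in a boat than in a chair, and that this would raise the barrier; with the drawn Z and E alkenes, these groups sit farther apart in a boat. The cyano-bearing aryl group on C5 should ease the climb somewhat through conjugation, and the methyl group on C7 should do so weakly. The forecaster thought that turning the aryl group out of conjugation would cost a little. It concluded that the boat would add to the barrier, and that the aryl effects would shift it only slightly.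

B: And the geometry of the transition state?

A: The forecaster pictured C5-C7 as long and O2-C6 as stretched. Both bonds should stand away from their reactant and product values, so the forecaster concluded that the transition state would be central.

B: Then on to the calculation. What is its setting?

A: The setting, unless another is named: electronic energy, ωB97M-V/def2-TZVP//B3LYP-D3(BJ)/def2-SVP, the gas phase, with a barrier measured from the minimum at the reactant end of the path. The transition state computed for this step is a boat.

B: How high is the climb?

A: The calculation gives a 36.2 kcal/mol barrier at ωB97M-V/def2-TZVP//B3LYP-D3(BJ)/def2-SVP in the gas phase, in electronic energy, above the minimum at the reactant end of the path. The blind forecast of 31.5 kcal/mol for the barrier in electronic energy above the minimum at the reactant end of the path at ωB97M-V/def2-TZVP//B3LYP-D3(BJ)/def2-SVP in the gas phase came out 4.7 kcal/mol too low.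

B: And the path as a whole?

A: The path has a single stage, and the computed step comes with a -12.8 kcal/mol reaction energy at ωB97M-V/def2-TZVP//B3LYP-D3(BJ)/def2-SVP in the gas phase, in electronic energy, between the minima at the two ends of the path.

B: Which distances belong to the saddle point?

A: It is a true saddle point, with a single imaginary frequency of 343i cm-1. The optimised structure has a C5-C7 distance of 2.52 Å at the transition state. The forecast of 2.25 Å for C5-C7 came out 0.27 Å too short.

B: And the breaking carbon-oxygen bond?

A: It begins with an O2-C6 distance of 1.43 Å at the reactant end of the path, and the optimised structure then has an O2-C6 distance of 2.06 Å at the transition state. The forecast of 2.02 Å for O2-C6 came out 0.04 Å too short, which counts as a hit.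

B: How far have the bonds come?

A: The bond orders are of Wiberg's kind, in the IAO basis and the charges are IAO charges, at B3LYP-D3(BJ)/def2-SVP. The optimised structure carries a C5-C7 bond order of 0.22 at the transition state and an O2-C6 bond order of 0.33. C5-C7 has covered 24% of the way to its product bond order, and O2-C6 has covered 65% of the way to its product bond order.

B: What of the four bonds in the rest of the ring?

A: Computed values are a C4-O2 bond order of 1.47 and a C6-C8 bond order of 1.44, beside a C5-C4 bond order of 1.42 and a C8-C7 bond order of 1.50.

B: And the charge on the oxygen?

A: O2 goes from -0.31 e on O2 at the reactant end of the path to -0.42 e on O2 at the transition state.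

B: What is the average over the two main bonds?

A: The two forming and breaking bonds have made 44% of their change in bond order on average, with a synchronicity of 0.53 at the transition state.

B: Where does that place the transition state on the path?

A: The blind forecast that the transition state would be central holds: the transition state is central.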